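`C[N+:4](C)([O-:1])[CH2:5]/[CH:6]=[CH:2]/c1ccccn1`

C2-O1 has to form and C5-N4 has to break in the reaction `C[N+:4](C)([O-:1])[CH2:5]/[CH:6]=[CH:2]/c1ccccn1>>C[N:4](C)[O:1][C@H:2](c1ccccn1)[CH:6]=[CH2:5]`. As drawn, from left to right, this step is a [2,3]-Meisenheimer rearrangement of an allylic amine oxide. The reactant is a neutral molecule that carries two formal charges: N4 is positive and bears two methyl groups, the oxide oxygen O1 and the methylene carbon C5, while O1 is negative. C5 is bonded to C6, and a trans double bond joins C6 to C2. C2 carries one hydrogen and a pyridine ring, attached through the ring carbon next to the ring nitrogen. In the step, C6-C5 rises to a double bond and C2-C6 drops to a single bond. The product is an O-substituted hydroxylamine with no formal charges, in which N4 bears the two methyl groups and O1, and O1 is bonded to C2. C2 is a stereocentre in the product, drawn as one enantiomer, and carries the hydrogen, the pyridine ring, O1 and a terminal vinyl group made up of C6 and C5. The barriers told here are electronic energies, all at B3LYP-D3(BJ)/def2-SVP; the zero of every barrier is the reactant at its lowest located minimum; the structures are the gas-phase ones throughout, and a solvent model is laid on them in single-point calculations. For this step the calculation gives a barrier of 9.4 kcal/mol in the gas phase and of 13.9 kcal/mol in a conductor-like polarizable continuum model of acetonitrile; that makes a shift of +4.5 kcal/mol. Looking at all 45 counted steps of this class, the median shift of the barrier is +4.3 kcal/mol; eight of ten lie between +2.0 kcal/mol and +5.6 kcal/mol; this step, itself counted, lies within that span. Turning to a further step of this class, the class's rule gives that step's barrier in the conductor-like model of acetonitrile as the one in the gas phase plus 4.3 kcal/mol, the margin being 2.3 kcal/mol (so far does the span reach from its median); what the margin covers is the shift's spread among the counted steps, not a model's error; at 2.3 kcal/mol the margin is over half of the median's 4.3 kcal/mol: the rule says which way the barrier shifts rather than how far. Taking this step as the case, 9.4 kcal/mol plus 4.3 kcal/mol is 13.7 kcal/mol, beside 13.9 kcal/mol computed in the conductor-like model of acetonitrile, a distance of 0.2 kcal/mol, inside the margin; with nothing added the gap would be 4.5 kcal/mol. On the same geometries the more reliable ωB97M-V/def2-TZVP gives this step a gas-phase barrier of 21.1 kcal/mol.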